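A: In `O=[c:1]1[o:6][n:8][c:3](-[c:9]2cccc(-c3ccc(C(F)(F)F)cc3)c2)[o:7]1>>O=[C:1]=[O:6].FC(F)(F)c1ccc(-c2ccc[c:9]([N:8]=[C:3]=[O:7])c2)cc1`, an aryl group sits on C3 through its ring carbon C9, and C3 has N8 and O7 as its neighbours in the ring.
B: What is that ring?
A: It is five-membered, running C1, O6, N8, C3, O7 and back to C1.
B: And what stands on C1?
A: C1 is a carbonyl carbon: it bears an oxygen outside the ring and stands between O6 and O7. N8 carries no substituent of its own; its neighbours are O6 and C3.
B: What hangs on the aryl ring?
A: A second benzene ring stands meta to C9, and that ring carries a trifluoromethyl group para to the link between the two rings. None of those atoms bears a label.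
B: Now the right side of the arrow. Where has C9 gone?
A: It stands on N8. C9-C3 breaks and C9-N8 forms, so the aryl group passes from carbon to the neighbouring nitrogen in the same step.
B: In the reactant, N8 still holds O6. What happens there?
A: N8-O6 breaks, so the ring opens at that point.
B: Is there a second cut?
A: Yes, C1-O7 breaks, and the ring falls into two fragments. One holds C1, O6 and the carbonyl oxygen; the other holds N8, C3 and O7.
B: What do those fragments become?
A: C1 and its two oxygens make carbon dioxide, and O6-C1 rises to a double bond. N8, C3 and O7 make the isocyanate chain on C9, and C3-O7 rises to a double bond. N8 and C3 stay joined on both sides of the arrow.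
B: So what is the count?
A: Three bonds break and one forms, and the two benzene rings come through with their atoms in place.
B: How high does this step stand?
A: Energies are electronic, at B3LYP-D3(BJ)/def2-SVP; the barrier is counted from the minimum at the reactant end of the path; each number in a solvent rests on single points at the gas-phase geometries and is set against the gas phase; 0.5 kcal/mol or less counts as about the same.
B: The calculation gives the step a barrier of 42.3 kcal/mol in the gas phase.
A: In acetonitrile the conductor-like model lowers the barrier by 0.5 kcal/mol and SMD lowers it by 0.6 kcal/mol: the first counts as about the same as in the gas phase.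
B: In toluene the conductor-like model lowers the barrier by 0.3 kcal/mol and SMD lowers it by 0.2 kcal/mol: both count as about the same as in the gas phase.
A: In the conductor-like model the barrier comes out about the same in acetonitrile and in toluene: 0.2 kcal/mol apart.
B: The charges are IAO charges.
A: The labelled atoms are C1, O6, N8, C3 and O7 of the ring and the aryl carbon C9; at them C9-N8 forms, C9-C3 breaks, N8-O6 breaks, C1-O7 breaks, C3-O7 rises to a double bond and O6-C1 rises to a double bond.
B: The labelled atoms bear 0.36 e more charge, whatever its sign, at the transition state than at the reactant end of the path. Take 100 steps computed alike whose labelled atoms bear over 0.10 e more charge, signs aside, at the transition state: acetonitrile in the conductor-like model lowers the barrier in 62 of them, leaves it about the same in 21 and raises it in 17; this step is among the 21 with about the same barrier; in SMD acetonitrile lowers this step's barrier.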